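Notes to self on this step, as drawn: `C/[N:3]=[N+:5](\C)[N-:1]C(=O)C(F)(F)F.c1coc([C:4]#[CH:7])n1>>C[N:3]1[N:5](C)[N:1](C(=O)C(F)(F)F)[C:4](c2ncco2)=[CH:7]1`. Groups come first. The nitrogen chain of `C/[N:3]=[N+:5](\C)[N-:1]C(=O)C(F)(F)F` runs N3, N5, N1. N3 carries a methyl group and is drawn double-bonded to N5. N5 carries the second methyl group and the formal positive charge. N1 carries the formal negative charge and a trifluoroacetyl group, whose carbonyl carbon is bonded straight to N1 and holds the trifluoromethyl group.

The partner `c1coc([C:4]#[CH:7])n1` is a terminal alkyne. C7 is the end carbon and holds the one hydrogen. C4 is the inner carbon and is bonded to an oxazole ring, at the ring carbon between the ring oxygen and the ring nitrogen. None of the bonds of that ring is among those that change.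

Now the connections. The two ends of the chain, N3 and N1, are the atoms that gain a bond to carbon. N3 bonds to C7, and N1 bonds to C4. The methyl-bearing end of the chain therefore ends up on the carbon with the hydrogen, and the acylated end on the carbon with the oxazole ring. Two bonds form: N3-C7 forms and N1-C4 forms. N3-N5 drops to a single bond, and C7-C4 drops to a double bond. N5-N1 is drawn single on both sides. At the saddle point the reacting atoms form a ring of five atoms.

The product `C[N:3]1[CH:7]=[C:4](c2ncco2)[N:1](C(=O)C(F)(F)F)[N:5]1C` has a five-membered ring, running N3, N5, N1, C4, C7, with a double bond between C4 and C7 and all three nitrogens neutral as drawn. The trifluoroacetyl group on N1 and the oxazole ring on C4 stand on neighbouring ring atoms.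

Energies are electronic, at B3LYP-D3(BJ)/def2-SVP; the barrier is counted from the complex of the two partners; each number in a solvent rests on single points at the gas-phase geometries and is set against the gas phase; 0.5 kcal/mol or less counts as about the same. The calculation finds a barrier of 16.1 kcal/mol in the gas phase for this step. The conductor-like model lowers the barrier by 1.8 kcal/mol in acetonitrile and lowers it by 0.8 kcal/mol in toluene. SMD lowers the barrier by 1.8 kcal/mol in acetonitrile and lowers it by 1.0 kcal/mol in toluene. For each solvent the two continuum models, the conductor-like one and SMD, give barriers within 0.5 kcal/mol of each other. The charges are IAO charges. The labelled atoms are the three chain nitrogens N3, N5 and N1 and the two alkyne carbons C4 and C7, and at them N3-C7 and N1-C4 form, N3-N5 drops to a single bond and C7-C4 drops to a double bond. Signs aside, the labelled atoms bear 0.26 e less charge at the transition state than at the reactant end of the path. In every 100 steps computed alike whose labelled atoms bear over 0.10 e less charge, signs aside, at the transition state, acetonitrile in the conductor-like model lowers the barrier in 31, raises it in 34 and leaves it about the same in 35: this step belongs to the 31 with the lower barrier; in SMD acetonitrile lowers this step's barrier.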